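`CO[C@H]1[C@H](C=O)[C@@:4]2(C)[N:6]=[N:5][C@@H:7]1[N:3]=[N:8]2`

C4-N8 and N3-C7 are the two bonds that break in `CO[C@H]1[C@H](C=O)[C@@:4]2(C)[N:6]=[N:5][C@@H:7]1[N:3]=[N:8]2>>CO[C@H]1[C@H](C=O)[C:4](C)=[N:6][N:5]=[CH:7]1.[N:3]#[N:8]`.

The step drawn here, read from left to right, is a retro-Diels-Alder loss of dinitrogen from the bridged adduct of an azine and an alkene or allene.

What is the reactant? It is a bridged molecule whose bridgehead atoms, C4 and C7, are joined by three bridges of two atoms each. One bridge is the double-bonded pair N5 and N6, a second is the double-bonded pair N3 and N8, and the third is a pair of ring carbons. Each ring in the drawing has six members.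

What sits at the reacting atoms? C4 bears a methyl group, N6, N8 and the ring carbon that carries a formyl group. C7 bears a hydrogen, N5, N3 and the ring carbon that carries a methoxy group.

What do N3 and N8 become? They make up dinitrogen, and N8-N3 is its triple bond.

What is new in the other product, `CO[C@@H]1[CH:7]=[N:5][N:6]=[C:4](C)[C@H]1C=O`? It has one six-membered ring. C4-N6 rises to a double bond, C7-N5 rises to a double bond, and N5-N6 drops to a single bond. C4 now bears its methyl group, a ring carbon and N6; C7 bears its hydrogen, a ring carbon and N5.

Both barriers count from the reactant at its lowest located minimum, at B3LYP-D3(BJ)/def2-SVP in the gas phase, with geometries and harmonic frequencies of that level; in this class one molecule passes through the saddle point.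

The energy that vibrations keep at absolute zero, the zero-point energy, differs between starting point and saddle point: that difference is added to the electronic barrier.

A barrier of 7.7 kcal/mol with zero-point energy stands beside this step's electronic barrier of 9.5 kcal/mol: the correction is -1.8 kcal/mol.

-1.9 kcal/mol is the median correction over 562 of the class's steps, and -2.0 kcal/mol to -1.7 kcal/mol holds four in five of them; the step told here lies inside that range.

An estimate for a further step of the class: its electronic barrier with 1.9 kcal/mol taken off, give or take 0.2 kcal/mol; at least four counted steps in five bear that out.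

Applied here the rule yields 7.6 kcal/mol, the calculation 7.7 kcal/mol; that leaves 0.1 kcal/mol, which is inside the margin.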